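The same two molecules start both paths: the azide `C=CC[N:3]=[N+:2]=[N-:4]` and the alkyne `c1coc(C[C:1]#[CH:6])n1`. In the azide the three nitrogens are joined in a row: N3 carries the allyl group, N2 is the central atom with the formal positive charge, and N4 is the terminal atom with the formal negative charge. In the alkyne, C1 carries the methylene link to the oxazole ring, and C6 carries the hydrogen. The two ends of the azide have to bond to the two ends of the triple bond, and the pairing can go two ways.

One pairing is drawn as `C=CC[N:3]=[N+:2]=[N-:4].c1coc(C[C:1]#[CH:6])n1>>C=CC[n:3]1[n:2][n:4][c:1](Cc2ncco2)[cH:6]1`. Here N3-C6 forms and N4-C1 forms: the substituted carbon goes to the terminal nitrogen, and the product is `C=CCn1cc(Cc2ncco2)nn1`. The other pairing is drawn as `C=CC[N:3]=[N+:2]=[N-:4].c1coc(C[C:1]#[CH:6])n1>>C=CC[n:3]1[n:2][n:4][cH:6][c:1]1Cc1ncco1`. Here N3-C1 forms and N4-C6 forms: the substituted carbon goes to the substituted nitrogen, and the product is `C=CCn1nncc1Cc1ncco1`. Each product holds a five-membered ring of three nitrogens and two carbons, with the allyl group on one nitrogen and the methylene link on one ring carbon. The two rings differ in where that link stands. The two routes go by their names from here on: the substituted carbon at terminal nitrogen path and the substituted carbon at substituted nitrogen path.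

For the bonds, bond orders are Wiberg bond orders in the IAO basis, at B3LYP-D3(BJ)/def2-SVP. With that measure in place, three questions stand open. How far have the new bonds come at each transition state? How high is each barrier? And how do the two transition states compare?

Take the substituted carbon at terminal nitrogen path. Its reacting atoms, N3, N2, N4, C1 and C6, form a ring of five atoms at the transition state. How far has each new bond come there? N3-C6 stands at 23% of its change in bond order at the transition state of the substituted carbon at terminal nitrogen path, and N4-C1 stands at 21% of its change in bond order.

The substituted carbon at substituted nitrogen path pairs those atoms the other way. How far has each of its new bonds come? N3-C1 stands at 21% of its change in bond order at the transition state of the substituted carbon at substituted nitrogen path, and N4-C6 stands at 23% of its change in bond order.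

Now the height of each barrier. What follows is electronic energy at ωB97M-V/def2-TZVP on geometries from B3LYP-D3(BJ)/def2-SVP in the gas phase, with each barrier counted from the separated molecules, wherever nothing else is named. Both paths start from the separated azide and alkyne. How high does each transition state stand above them? From the substituted carbon at terminal nitrogen path to the substituted carbon at substituted nitrogen path the barrier in electronic energy above the separated molecules at ωB97M-V/def2-TZVP//B3LYP-D3(BJ)/def2-SVP in the gas phase goes down by 2.2 kcal/mol, from 18.7 kcal/mol to 16.5 kcal/mol.

Which path does the comparison of these two barriers name? The substituted carbon at substituted nitrogen path is favoured over the substituted carbon at terminal nitrogen path, of the paths computed.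

How do the two transition states compare? Start with their place on the path and with the share of bond change that they have made. The transition state is early in both paths, and the two paths are about the same in the mean share of their change in bond order that the two forming bonds have made and the synchronicity, all at the transition state.

Within each pair of new bonds, has one come further than its partner? Take the pairs in turn. N3-C6 and N4-C1 are about equally far along at the transition state of the substituted carbon at terminal nitrogen path. N4-C6 and N3-C1 are about equally far along at the transition state of the substituted carbon at substituted nitrogen path.

Do the two products stand apart in energy? The reaction energy in electronic energy between the separate, relaxed molecules of the two sides at ωB97M-V/def2-TZVP//B3LYP-D3(BJ)/def2-SVP in the gas phase on the substituted carbon at terminal nitrogen path, -77.6 kcal/mol, and that on the substituted carbon at substituted nitrogen path, -78.1 kcal/mol, are about the same.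

And how do the two barriers stand when the energy comes from the method of the geometries themselves? Finally, the barrier in electronic energy above the separated molecules at B3LYP-D3(BJ)/def2-SVP in the gas phase on the substituted carbon at substituted nitrogen path, 9.2 kcal/mol, is lower than that on the substituted carbon at terminal nitrogen path, 12.0 kcal/mol.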